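The forecaster reasoned from `Br[C@H]([C@@H](c1ccccc1)c1ccc(cc1)Cn1c2c(nc1CC)c(C)cc(n2)C)[C:1]([O-:3])=O.C=C[CH2:6][Br:2]>>c1cccc([C@H]([C@H]([C:1](=O)[O:3][CH2:6]C=C)Br)c2ccc(Cn3c(nc4c3nc(cc4C)C)CC)cc2)c1.[Br-:2]` that O3 would attack C6 from the back and expel bromide. What happens here is an SN2 attack on an alkyl halide by a carboxylate. As drawn, O3 is bonded to C1 in the carboxylate of the substrate, and C6 is the methylene carbon of the allyl bromide, bonded to Br2. The new bond O3-C6 forms and C6-Br2 breaks.

How high should the barrier be? The forecaster judged that the barrier would be the intrinsic climb from the two partners lying in contact. The forecaster thought the delocalised carboxylate a fairly weak nucleophile. It should be reactive all the same when naked. The vinyl group should lower the barrier, since its pi system would overlap the p-like orbital at C6. The bromine next to the carboxylate should make O3 slightly less nucleophilic. The large diaryl and imidazopyridine framework should stabilise the two partners through contacts that would be partly lost at the transition state. That loss should raise the barrier slightly. The forecaster concluded with one figure for the barrier.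

How long should the two changing bonds be at the saddle point? The forecaster expected an exothermic step, because the ester bond would form and bromide would be the better-stabilised anion. It reasoned that the transition state would then be somewhat early but clearly central. It expected C6-Br2 to be stretched. It expected O3-C6 to be long, well beyond a normal ester single bond.

Now for the calculation. Coordinates and energies were produced by OrbMol v2, which is a neural network potential. Energies are gas-phase electronic energy, measured from the two partners' complex, unless noted. How high is the climb? The calculation gives a barrier of 11.7 kcal/mol. The blind forecast of 14.0 kcal/mol for the barrier lies 2.3 kcal/mol over the calculated value. One starting conformer lies behind the barrier.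

What does the transition state look like around the reacting atoms? The charges and the Wiberg bond orders come from GFN2-xTB. The arrangement at C6 shows an angle O3-C6-Br2 of 162° in the transition structure. On the carboxylate side, the computed structure carries a C1-O3 bond order of 1.41 at the transition state.

The bond that breaks comes next. The computed structure has a C6-Br2 bond order of 0.52. The optimised structures have C6-Br2 of length 1.99 Å at the reactant end and a C6-Br2 distance of 2.45 Å at the transition state. The guess of 2.33 Å for C6-Br2 is 0.12 Å shorter than the calculated value.

What of the bond that forms? Here the computed structure carries an O3-C6 bond order of 0.24. The optimised structures have O3-C6 at 1.46 Å at the product end of the path and an O3-C6 distance of 2.12 Å at the saddle point. The forecast of 2.08 Å for O3-C6 is 0.04 Å shorter than the calculated value. The potential was trained to match ωB97M-V in def2-TZVPD.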